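`C[C:7](=[O:6])[C:4](c1ccccn1)=[C:2]=[O:3].C[C:10](C(F)(F)F)=[O:5]`

The ketene carbon C2 stands next to C4, which bears a pyridyl ring and the carbonyl carbon C7 with its methyl group and its oxygen O6. In the ketone, C10 carries a methyl group and a trifluoromethyl group beside its oxygen O5. The two molecules meet in this reaction: `C[C:7](=[O:6])[C:4](c1ccccn1)=[C:2]=[O:3].C[C:10](C(F)(F)F)=[O:5]>>C[C:7]1=[C:4](c2ccccn2)[C:2](=[O:3])[O:5][C@:10](C)(C(F)(F)F)[O:6]1`.

The step drawn here, read from left to right, is a [4+2] cycloaddition of an alpha-oxoketene with a carbonyl compound to a 1,3-dioxin-4-one.

What changes in the drawing? Two bonds form, O6-C10 and C2-O5. C7-C4 rises to a double bond, and C4-C2, C7-O6 and C10-O5 drop to single bonds. The product holds a six-membered ring.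

How high should the barrier be? The forecaster reasoned that the trifluoromethyl group would make C10 strongly electrophilic. It expected O6 to attack C10 readily and O5 to add to the electrophilic ketene carbon C2. The forecaster concluded that the barrier should lie below that of an unactivated ketone.

And the energy of the whole step? The forecaster reasoned that two sigma bonds would replace two pi bonds and that the ketene would gain from losing its cumulene. It judged that the lost conjugation in the reactant would count against this, and it expected a clearly downhill balance.

For what comes next, barriers are counted from the separated molecules; unless something else is named they are given in electronic energy, in the gas phase, at ωB97M-V/def2-TZVP//B3LYP-D3(BJ)/def2-SVP. The calculation finds an 8.3 kcal/mol barrier in electronic energy above the separated molecules at ωB97M-V/def2-TZVP//B3LYP-D3(BJ)/def2-SVP in the gas phase. On the height of this climb, the blind forecast of 12.0 kcal/mol for the barrier in electronic energy above the separated molecules at ωB97M-V/def2-TZVP//B3LYP-D3(BJ)/def2-SVP in the gas phase came out 3.7 kcal/mol too high.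

What does the same saddle point look like in other kinds of energy? Zero-point energy is the vibrational energy that a molecule keeps even at its lowest level. With this term the step has a 9.6 kcal/mol barrier in electronic energy with zero-point energy above the separated molecules at ωB97M-V/def2-TZVP//B3LYP-D3(BJ)/def2-SVP in the gas phase. The enthalpy scale shows a 9.0 kcal/mol barrier in enthalpy above the separated molecules at ωB97M-V/def2-TZVP//B3LYP-D3(BJ)/def2-SVP in the gas phase. Free energy then gives a 23.4 kcal/mol barrier in free energy (harmonic, 1 atm) above the separated molecules at ωB97M-V/def2-TZVP//B3LYP-D3(BJ)/def2-SVP in the gas phase. Going from electronic energy to free energy (harmonic, 1 atm) at B3LYP-D3(BJ)/def2-SVP in the gas phase raises the barrier, counted from the separated molecules, by 15.1 kcal/mol. Treating the low modes apart yields a 24.2 kcal/mol barrier in free energy (low modes after Grimme, 1 atm) above the separated molecules at ωB97M-V/def2-TZVP//B3LYP-D3(BJ)/def2-SVP in the gas phase. The other standard state gives a 21.5 kcal/mol barrier in free energy (harmonic, 1 M) above the separated molecules at ωB97M-V/def2-TZVP//B3LYP-D3(BJ)/def2-SVP in the gas phase. Its counterpart with the low modes treated apart is a 22.3 kcal/mol barrier in free energy (low modes after Grimme, 1 M) above the separated molecules at ωB97M-V/def2-TZVP//B3LYP-D3(BJ)/def2-SVP in the gas phase.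

Where does the step lead? The path ends with a reaction energy in electronic energy between the minima at the two ends of the path at B3LYP-D3(BJ)/def2-SVP in the gas phase that comes to -23.9 kcal/mol. The calculation also has a reaction energy in electronic energy between the minima at the two ends of the path at ωB97M-V/def2-TZVP//B3LYP-D3(BJ)/def2-SVP in the gas phase that comes to -24.1 kcal/mol. The two sides show a reaction energy in electronic energy between the separate, relaxed molecules of the two sides at ωB97M-V/def2-TZVP//B3LYP-D3(BJ)/def2-SVP in the gas phase that comes to -28.7 kcal/mol. As to the balance of the step, the blind forecast of -19.0 kcal/mol for the reaction energy in electronic energy between the separate, relaxed molecules of the two sides at ωB97M-V/def2-TZVP//B3LYP-D3(BJ)/def2-SVP in the gas phase came out 9.7 kcal/mol too high.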